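`C[C:5]1=[CH:6][C@@H:2]2[C:3](=O)[O:9][C@H:10]1[C:11](Br)=[C:8]2C`

Notes to self, reading the drawing first. C2 and C10 are the two bridgeheads of the bicycle, each with one hydrogen. C3 is a carbonyl carbon, joined to C2 and to the ring oxygen O9, and O9 runs on to C10. C10 sits next to C5, which carries a methyl group, and next to C11, which carries the bromine. C2 sits next to C6, which carries only hydrogen, and next to C8, which carries the second methyl group.

The step as drawn is `C[C:5]1=[CH:6][C@@H:2]2[C:3](=O)[O:9][C@H:10]1[C:11](Br)=[C:8]2C>>C[c:5]1[cH:6][cH:2][c:8](C)[c:11](Br)[cH:10]1.O=[C:3]=[O:9]`. The step drawn here, read from left to right, is a retro-Diels-Alder loss of carbon dioxide from the bicyclic adduct of a 2-pyrone and an alkyne. The reactant holds a six-membered carbon ring. C2-C3 and C10-O9 break, and C3 and O9 leave as carbon dioxide.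

The forecaster judged that the transition state should be central because two sigma bonds would have to stretch substantially before the ring gained much. The forecaster reasoned that C10-O9 would lengthen first as the weaker and more polar bond. The forecaster argued that positive character on C10 could spread to C5 (a mistake, as allylic resonance would carry it to C6 and C8 instead) and that negative charge on O9 would spread over the carbonyl. C2-C3 was thought to have no such help and would follow within the same process. The forecaster concluded that the path should run in one stage because it saw no reason for an intermediate. For the barrier the forecaster reasoned from the moderate heating that such lactones should need, and it expected the methyl and bromo substituents to lower the value slightly.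

Now along the path, from the reactant end. Energies are given in electronic energy at B3LYP-D3(BJ)/def2-SVP in the gas phase, unless something else is named, and a barrier is counted from the minimum at the reactant end of the path. The bond orders are of Wiberg's kind, in the IAO basis and the charges are IAO charges.

Where does the transition state lie? The transition state comes at 36% of the stretch of the path in which the bonds change. As for its position, the blind forecast that the transition state would be central does not hold: judged by how far the bond changes have come, the transition state is early. At C2-C3 and C10-O9, 36% into the stretch of the path in which the bonds change, the electronic energy at B3LYP-D3(BJ)/def2-SVP in the gas phase stands at 16.3 kcal/mol above the minimum at the reactant end of the path; C2-C3 is 1.74 Å long (bond order 0.66), C10-O9 is 1.95 Å long (0.44).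

How high is the climb? The calculation gives a barrier in electronic energy above the minimum at the reactant end of the path at ωB97M-V/def2-TZVP//B3LYP-D3(BJ)/def2-SVP in the gas phase that comes to 20.8 kcal/mol. On the path itself there stands a barrier in electronic energy above the minimum at the reactant end of the path at B3LYP-D3(BJ)/def2-SVP in the gas phase that comes to 16.3 kcal/mol. The blind forecast of 29.0 kcal/mol for the barrier in electronic energy above the minimum at the reactant end of the path at B3LYP-D3(BJ)/def2-SVP in the gas phase lies 12.7 kcal/mol over the calculated value.

Do C10-O9 and C2-C3 change together or one after the other? The blind forecast that C10-O9 would change before C2-C3 along the path holds: along the path C10-O9 changes before C2-C3. Bond by bond, C10-O9 is half changed at 35% of the stretch of the path in which the bonds change, and C2-C3 is half changed at 52% of that stretch. The blind forecast that the path would run in one stage holds: along the path the bonds change in one stage.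

Then, for C2-C3 and C10-O9 once more, 98% into the stretch of the path in which the bonds change, the electronic energy at B3LYP-D3(BJ)/def2-SVP in the gas phase stands at 22.3 kcal/mol below the minimum at the reactant end of the path; C2-C3 is 2.37 Å long (bond order 0.08), C10-O9 is 2.40 Å long (0.02). The point at 98% of that stretch is not the path's end: its energy stands 27.4 kcal/mol above the minimum at the product end of the path. The calculation finds a -49.7 kcal/mol reaction energy in electronic energy between the minima at the two ends of the path at B3LYP-D3(BJ)/def2-SVP in the gas phase.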